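What exactly happens to the atoms when these two ketenes meet?

Read the groups straight off the drawing, `CC[CH:9]=[C:4]=O.C[C:3](C)=[C:5]=O>>CC[C@H:9]1[C:4](=O)[C:3](C)(C)[C:5]1=O`: C9 carries an ethyl group and one hydrogen, and C3 carries two methyl groups. As drawn, from left to right, this step is a [2+2] cycloaddition of two ketenes to a cyclobutane-1,3-dione.

In the ketene with the ethyl group, C9 is doubly bonded to C4, and C4 is doubly bonded to an oxygen. In the ketene with the two methyl groups, C3 is doubly bonded to C5, and C5 is doubly bonded to an oxygen. Two bonds form. C9-C5 forms between the ethyl-bearing carbon and the carbonyl carbon of the other ketene, and C4-C3 forms between the remaining carbonyl carbon and the carbon with the methyl groups. C9-C4 drops to a single bond, and C3-C5 drops to a single bond. In the product, C4 and C5 are the ketone carbons, each bonded to both C9 and C3.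

As its zero a barrier has the separated molecules; every barrier here is an electronic energy at B3LYP-D3(BJ)/def2-SVP; every structure stays as optimised in the gas phase; a solvent model changes the energy alone. In the gas phase this step's barrier is 16.5 kcal/mol; in a conductor-like polarizable continuum model of acetonitrile it is 10.0 kcal/mol, a shift of -6.5 kcal/mol with the change of medium. Looking at all 45 counted steps of this class, the median of the shifts is -4.7 kcal/mol, and -6.5 kcal/mol to -3.3 kcal/mol is the span of eight in ten; this step, itself counted, lies at the lower edge of that span. If a further step of this class is in question, the class's rule gives that step's barrier in the conductor-like model of acetonitrile as the one in the gas phase less 4.7 kcal/mol, plus or minus 1.8 kcal/mol, the farthest that the span runs from its median; the margin takes up the spread of the shift: how near a continuum model comes to a real solvent is another matter. For the step at hand, 16.5 kcal/mol less 4.7 kcal/mol gives 11.8 kcal/mol, and the calculation in the conductor-like model of acetonitrile has 10.0 kcal/mol, and that leaves 1.8 kcal/mol, inside the margin; the barrier in the gas phase, left as it is, lies 6.5 kcal/mol from the value computed in the conductor-like model of acetonitrile.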